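`CC[C@H](C)c1ccc(-n2c(=O)oc3c[c:3]([I:2])ccc3c2=S)cc1.[Cu:4]<-1(<-[n]2c(-c3cccc[n]31)cccc2)[N:1]1C(CCC1)=O>>[Cu:4]<-1([N:1]2C(CCC2)=O)([I:2])(<-[n]2c(-c3[n]1cccc3)cccc2)[c:3]1ccc2c(oc(=O)n(-c3ccc([C@@H](C)CC)cc3)c2=S)c1`

Begin at the sec-butyl group, whose stereocentre sits on a para-substituted benzene ring. That ring is attached to the ring nitrogen of an oxazine ring, which carries a carbonyl group and a thiocarbonyl group and is fused to a second benzene ring, and on this fused benzene ring C3 bears I2. The energies and structures were taken from OrbMol v2 (a neural network potential). Past I2 the walk reaches the metal partner, where Cu4 waits. The two drawn molecules lie together as one complex at the start. What sits on the metal? The ligands on Cu4 at the start include bipyridine and a deprotonated pyrrolidinone. An arrow in the drawing is a bond whose two electrons come from the ligand. Both pyridine nitrogens hold Cu4 in that way, and the two pyridine rings are joined by a carbon-carbon bond. N1 belongs to a ring amide, with the carbonyl carbon as its ring neighbour.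

Which atoms move? What happens here is the cleavage of an aryl-halogen bond at a neutral copper complex, an oxidative addition. By the drawing, Cu4-C3 and Cu4-I2 form while C3-I2 breaks. This is a single step of the cycle, from a complex treated as formed. In the final drawing Cu4 carries N1, both pyridine nitrogens, C3 and I2, and the oxazine ring and the sec-butyl group keep their connections.

The drawing leaves some questions open. Is the aryl iodide attached to the metal from the outset? At the start the aryl halide lies beside the complex and is not bound to Cu4, so the barrier holds its whole approach. Which spin state applies? The complex was taken as a singlet throughout.

What shape does the path take? At the saddle point C3-I2 reads 2.44 Å; it is 2.09 Å at the start and 3.02 Å at the end. At the saddle point Cu4-C3 is 2.02 Å, at the end 1.90 Å. Cu4-I2 passes from 2.52 Å at the transition state to 2.49 Å at the end. What happens to the angles at the metal? At the saddle point the angle C3-Cu4-I2 is 64°, at the end 86°. The angle N1-Cu4-C3 is 89° at the transition state and 84° at the end. And the bond to the amide nitrogen? Cu4-N1 runs from 1.96 Å at the saddle point to 1.89 Å at the end.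

What about the energies? OrbMol v2 approximates ωB97M-V/def2-TZVPD; a small network taught at that level on like steps corrected the electronic energies. Does the vibrational ground level enter? Zero-point energy is left out of the electronic energies. Barriers are counted from the starting minimum, in gas-phase electronic energy. The path passes through a saddle point 30.0 kcal/mol above the start. A single arrangement and conformer of the partners was followed, and a lower one may exist. Counted from the start, the final form is 25.0 kcal/mol higher. The final form faces a return barrier of 5.0 kcal/mol. At the end of this step one nitrogen of the chelating ligand is held only loosely by copper.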